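`COC(=O)C[C:7]#[C:6][CH2:9][O:8][C:3](C)=[CH2:5]>>COC(=O)C[C:7]([CH2:5][C:3](C)=[O:8])=[C:6]=[CH2:9]`

`C[C:3](=[CH2:5])[O:8][CH2:9][C:6]#[C:7]c1ccoc1>>C[C:3]([CH2:5][C:7](c1ccoc1)=[C:6]=[CH2:9])=[O:8]`

Each of the two reactions drawn here, read from left to right, is a propargyl Claisen-type [3,3]-sigmatropic rearrangement to an allene.

The (methoxycarbonyl)methyl member and the 3-furyl member share one reacting chain. The methylene end C5 is doubly bonded to C3, which also carries a methyl group and the ether oxygen O8. O8 is joined to the methylene carbon C9, C9 to the alkyne carbon C6, and C6 by a triple bond to C7. In both reactions the new bond C5-C7 forms between the two ends of this chain, and O8-C9 breaks in the same step. C3-O8 rises to a double bond, C5-C3 drops to a single bond, C9-C6 rises to a double bond, and C6-C7 drops to a double bond. The one group that differs stands on C7, an atom that gains a bond. The (methoxycarbonyl)methyl member has a methylene carbon bearing a methyl ester group there; the 3-furyl member has a five-membered ring of four carbons and one oxygen, bonded through a ring carbon that is not adjacent to the oxygen. Each product is an allene, with C9, C6 and C7 joined by two double bonds and C9 as its methylene end. C7 also bears C5, the methylene carbon of a methyl ketone whose carbonyl is C3-O8.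

Which barrier is the lower is said only for gaps over 1.0 kcal/mol; the zero of both barriers is the reactant at its lowest located minimum; one set of geometries, from B3LYP-D3(BJ)/def2-SVP, serves both levels; all barriers here are electronic energies in the gas phase. The (methoxycarbonyl)methyl member comes to a barrier of 30.8 kcal/mol at B3LYP/def2-SVP, the 3-furyl member to one of 32.4 kcal/mol; between the two lies a gap of 1.6 kcal/mol, the (methoxycarbonyl)methyl member being the lower. At B3LYP-D3(BJ)/def2-SVP one finds a barrier of 25.3 kcal/mol for the (methoxycarbonyl)methyl member and of 28.2 kcal/mol for the 3-furyl member, a gap of 2.9 kcal/mol with the (methoxycarbonyl)methyl member as the lower. From B3LYP/def2-SVP to B3LYP-D3(BJ)/def2-SVP the (methoxycarbonyl)methyl member's barrier moves by -5.5 kcal/mol and the 3-furyl member's by -4.2 kcal/mol: the gap (the 3-furyl member's barrier less the (methoxycarbonyl)methyl member's) goes from +1.6 kcal/mol to +2.9 kcal/mol and so moves by 1.3 kcal/mol. Taking the counted pairs of the class together, 100 pairs of 73 reactions, by size, the median move is 3.0 kcal/mol for a barrier and 0.7 kcal/mol for a gap, and eight gaps of ten move by 1.1 kcal/mol or less; the order that is called at B3LYP/def2-SVP, in 80 pairs, stands at B3LYP-D3(BJ)/def2-SVP in 66, is turned round in 3 and is too close to call in 11; this pair is among those counted. Where a further pair of the class comes in, the gap at B3LYP/def2-SVP stands for the gap at B3LYP-D3(BJ)/def2-SVP, give or take 1.1 kcal/mol in eight cases of ten; against a gap's 0.7 kcal/mol, a barrier's own median move is 3.0 kcal/mol: twice as much or more; none of these numbers says how accurate either level is. Worked on this pair: a move of 1.3 kcal/mol, beyond the allowance of 1.1 kcal/mol; and the order stands: the lower barrier is the (methoxycarbonyl)methyl member's at B3LYP/def2-SVP and at B3LYP-D3(BJ)/def2-SVP.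

How often such an estimate holds was counted on some computed cases of the class; for further cases it may hold less often.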